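`COc1ccc(/[C:5]([CH:4]=[O:6])=[C:7](\C)[CH3:9])cc1`

Notes to self, reading the drawing: the methyl carbon C9 sits on the alkene carbon C7, the carbonyl oxygen O6 sits on C4, and C4 is attached to C5, the other alkene carbon, in `COc1ccc(/[C:5]([CH:4]=[O:6])=[C:7](\C)[CH3:9])cc1>>COc1ccc(/[C:5](=[CH:4]/[OH:6])[C:7](C)=[CH2:9])cc1`. As drawn, from left to right, this step is a [1,5] sigmatropic shift of hydrogen from a methyl group, cis to the carbonyl group, to the oxygen of an enone or enal, giving a dienol. On the left stands an enal: C5 and C7 share the carbon-carbon double bond, C5 bears the formyl group (C4 and O6) and a phenyl ring with a methoxy group para to the chain, and C7 bears two methyl groups, one of them C9, with H9 among its three hydrogens. On the right stands a dienol: C5 has its double bond to C4, C4 bears the hydroxyl group, O6 with the former H9 on it, and C7 has its double bond to C9, a methylene end, with a methyl group beside it on C7. The new bond is H9-O6; H9-C9 is lost, as H9 passes from C9 to O6. C9-C7 rises to a double bond, and C5-C4 rises to a double bond. C7-C5 drops to a single bond, and C4-O6 drops to a single bond. The energies are electronic, in the gas phase; a reaction energy is the difference between the reactant and the product, each at its lowest located minimum; the geometries come from B3LYP-D3(BJ)/def2-SVP and stay the same at both levels. At M06-2X/def2-TZVP this step's reaction energy is 5.6 kcal/mol; at ωB97M-V/def2-TZVP it is 7.4 kcal/mol; that is a shift of +1.8 kcal/mol. In this class, with 153 steps counted, the shift has its median at +1.8 kcal/mol; +1.5 kcal/mol to +2.0 kcal/mol holds eight of ten; among those counted, this step lies inside that span. Given a further step of the class, add 1.8 kcal/mol to the value at M06-2X/def2-TZVP, and the result estimates that step's reaction energy at ωB97M-V/def2-TZVP, allowing 0.3 kcal/mol (how far that span reaches from its median); such a margin covers the move from one level to the other and says nothing of the error left at the second. Worked on this step, 5.6 kcal/mol plus 1.8 kcal/mol makes 7.4 kcal/mol: the value at ωB97M-V/def2-TZVP, to the tenth.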